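`CS[C:5](=[S:9])[O:1][C@H:4](C#N)[CH3:3]`

Six atoms, S9, C5, O1, C4, C3 and H3, make up the ring in which the bonds change in `CS[C:5](=[S:9])[O:1][C@H:4](C#N)[CH3:3]>>CS[C:5]([SH:9])=[O:1].N#C[CH:4]=[CH2:3]`. The step drawn here, read from left to right, is a Chugaev elimination. The left side is one molecule, `CS[C:5](=[S:9])[O:1][C@@H:4]([CH3:3])C#N`, a xanthate ester. C5 is its thiocarbonyl carbon, and a methylthio group sits there. O1 links C5 to C4, a stereocentre that carries a cyano group. C3 is the methyl carbon on C4, and H3 is one of its three hydrogens. The right side is two molecules: `CS[C:5](=[O:1])[SH:9]`, with C5 as a carbonyl carbon, and acrylonitrile, `[CH2:3]=[CH:4]C#N`. H3-S9 is the new bond on the product side. H3-C3 and C4-O1 break. C3-C4 rises to a double bond, O1-C5 rises to a double bond, and C5-S9 drops to a single bond. S9 starts as the doubly bonded sulfur and ends as a thiol sulfur holding the former H3. O1 starts as the ester oxygen and ends as a carbonyl oxygen. C3 ends as the methylene end of the alkene, and C4, the stereocentre on the left, ends as an alkene carbon with one hydrogen. Throughout this class one molecule becomes two; the two reaction energies told here are taken between the separate, relaxed molecules of the two sides, as the product side's energy less the reactant side's; a single level serves throughout, B3LYP-D3(BJ)/def2-SVP in the gas phase, for geometries and harmonic frequencies too. A correction of -4.5 kcal/mol leads from this step's reaction energy of 9.9 kcal/mol in electronic energy to 5.4 kcal/mol with zero-point energy. Every vibration keeps some energy even at absolute zero, its zero-point energy; where one molecule splits, some of its vibrations turn into translation and rotation of the two parts, which takes from the product side's zero-point energy. Over all 8,144 computed steps in which one molecule becomes two, whatever their class, none larger than 24 non-hydrogen atoms, -3.8 kcal/mol is the median correction, and from -5.0 kcal/mol to -2.4 kcal/mol lie four in five; so a step of no known class is estimated by its electronic reaction energy less 3.8 kcal/mol, with 1.4 kcal/mol as the margin. In this class by itself 152 steps are counted: a median correction of -5.0 kcal/mol, with four in five from -5.5 kcal/mol to -4.5 kcal/mol; this step's own correction lies at the upper end of that range. With the class known, take 5.0 kcal/mol off a further step's electronic reaction energy to get the one with zero-point energy, with a margin of 0.5 kcal/mol, that range's farthest reach from its median; both margins are on the correction between the two kinds of energy, neither on the level's own error. Here the rule by the count of molecules yields 6.1 kcal/mol and the calculation 5.4 kcal/mol: a gap of 0.7 kcal/mol, inside that rule's margin of 1.4 kcal/mol. By the class's median, 9.9 kcal/mol less 5.0 kcal/mol, the estimate for this step is 4.9 kcal/mol: a gap of 0.5 kcal/mol to the computed 5.4 kcal/mol, inside the class's margin of 0.5 kcal/mol; on this step the class's rule is the closer of the two.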